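`C[C-:3]=[NH2+:4].CNC[CH3:6]`

Question: which bonds change in this step, and how high is its barrier?

As drawn, C3 carries a methyl group and a formal negative charge and is double-bonded to N4, which carries two hydrogens and a formal positive charge; C6 is the terminal methyl carbon of an ethyl group, H6 is one of its three hydrogens, and its neighbour is the methylene carbon attached to an amine nitrogen: `C[C-:3]=[NH2+:4].CNC[CH3:6]>>CNC[CH2:6][CH:3](C)[NH2:4]`.

Its class: steps of two public data sets, computed anew, in which bonds between the same elements form, break and change their order in the same pattern.

One reactant, `C[C-:3]=[NH2+:4]`, is a two-carbon unit in which C3 bears no hydrogen. The other, `CCNC`, is a secondary amine whose nitrogen bears a methyl group and an ethyl group. That nitrogen and its methyl group keep all their bonds, and the reaction takes place at the far end of the ethyl group.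

C3 receives both new bonds: C3-H6 forms and C3-C6 forms, while C6-H6 breaks. C3 thus enters between two atoms that were bonded to each other in the amine. C3-N4 drops to a single bond, and the formal charges of the drawn reactant are gone. At the saddle point, three of the four named atoms form a ring, and a bond that changes lies outside it.

The product, `CNC[CH2:6][CH:3](C)[NH2:4]`, has a new carbon-carbon bond and a new carbon-hydrogen bond at C3, which now bears the methyl group, the former H6, C6 and N4 as a neutral amino group with two hydrogens; C6 is now a methylene carbon.

Electronic energies in the gas phase, barriers from the separated molecules; both levels on geometries from B3LYP-D3(BJ)/def2-SVP.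

At B3LYP/def2-SVP this step's barrier is 28.1 kcal/mol, at B3LYP-D3(BJ)/def2-SVP 21.6 kcal/mol: a move by -6.5 kcal/mol.

The class's own record, 48 steps computed alike: a median move of -4.5 kcal/mol, eight of ten from -6.2 kcal/mol to -3.6 kcal/mol: this step lies under the lower end of that span.

Add the class's median to a barrier at B3LYP/def2-SVP: in eight of ten or more of these steps the sum lay within 1.7 kcal/mol of the barrier at B3LYP-D3(BJ)/def2-SVP; on a next step of the class allow for as much.

This step's own sum, 23.6 kcal/mol, misses its barrier at B3LYP-D3(BJ)/def2-SVP by 2.0 kcal/mol: more than the allowance; with nothing added the two barriers lie 6.5 kcal/mol apart; this step is itself among the 48 steps counted.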